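Start with what the forecaster could see, and what it could not. It had the two drawn structures, the reactant `N[C:8](=O)[NH:1][NH:5][N:7]=[O:6]` and the product `N[C:8](=O)[O:6]/[N:7]=[NH+:5]\[NH-:1]`, the bonds that change, and the method. It had no energy, no length, no charge. You are in the same position for the moment, so read the drawing with me. C8 is the carbonyl carbon; it carries an amino group and is bonded to N1. From N1 the chain runs over N5 and N7 to the nitroso oxygen O6. In the product C8 sits on O6, N1 is drawn with a negative formal charge and N5 with a positive one. So C8-O6 forms and N1-C8 breaks, all within one molecule.

What did the forecaster make of this? The forecaster reasoned that O6 attacks C8 while the bond to N1 stretches in the same passage. It thought the nitroso oxygen a weak nucleophile. The forecaster argued that the lone pair of the amino group feeds into the carbonyl and should leave C8 a poorer electrophile. It reasoned that the product separates charge between N1 and N5 with nothing around it to steady that separation. The forecaster concluded that the step should run markedly uphill and should be hard. From that, the transition state was expected to look like the product, with the new bond to oxygen already fairly short and the old bond to nitrogen already considerably stretched.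

Now to the optimised saddle point, geometry before energy. How close has O6 come to the carbonyl carbon? The structure has C8-O6 measuring 1.65 Å at the transition state, and the forecast of 1.65 Å for C8-O6 came out exactly right, which counts as a hit. And the bond on the other side of C8? There the calculation finds N1-C8 measuring 1.98 Å. On this length, the forecast of 1.80 Å for N1-C8 came out 0.18 Å too short.

How far along is the exchange in terms of bonding? A convention comes in here: by bond order is meant the Wiberg bond order in the IAO basis, by charge the IAO charge, at B3LYP-D3(BJ)/def2-SVP. C8-O6 has made 61% of its change in bond order at the transition state, and N1-C8 has made 68% of its change in bond order. On average the two forming and breaking bonds stand at 64% of their change in bond order. Where on the path does that place the saddle point? The blind forecast that the transition state would be late holds: the transition state is late.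

That leaves the height of the climb. For the energies, the level is ωB97M-V/def2-TZVP//B3LYP-D3(BJ)/def2-SVP in the gas phase and the energies are given in electronic energy, unless something else is named; a barrier is counted from the minimum at the reactant end of the path. The saddle point comes with a 40.7 kcal/mol barrier in electronic energy above the minimum at the reactant end of the path at ωB97M-V/def2-TZVP//B3LYP-D3(BJ)/def2-SVP in the gas phase. The blind forecast of 42.0 kcal/mol for the barrier in electronic energy above the minimum at the reactant end of the path at ωB97M-V/def2-TZVP//B3LYP-D3(BJ)/def2-SVP in the gas phase came out 1.3 kcal/mol too high, which counts as a hit.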